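We begin with the ring in which the bonds change, and for that we write the step down as drawn: `C1C[N+:3]([O-:7])=[CH:8]C1.C/[CH:4]=[CH:5]/[N+](=O)[O-]>>C[C@H:4]1[C@@H:8]2CCC[N:3]2[O:7][C@@H:5]1[N+](=O)[O-]`. Let us walk around it. C8 is the carbon doubly bonded to N3, and O7 sits on that same nitrogen. The alkene brings C4, which carries the methyl group, and C5, which carries the nitro group. At the saddle point the reacting atoms C8, N3, O7, C5 and C4 form a ring of five atoms, and the arrangement is endo.

As drawn, from left to right, this step is a 1,3-dipolar cycloaddition of a nitrone to an alkene.

Two bonds form, C8-C4 and O7-C5. C8-N3 drops to a single bond, and C4-C5 drops to a single bond as well.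

The saddle point and the minima on both sides are optimised at B3LYP-D3(BJ)/def2-SVP. Single points at M06-2X/6-31G(d) and at ωB97X-D/def2-SVP then use those geometries. So we have questions for the board. How high is the barrier at the geometry's own level? What does each of the other levels give? How far apart do the numbers lie?

The setting, unless another is named: electronic energy, B3LYP-D3(BJ)/def2-SVP, the gas phase, with a barrier measured from the separated molecules. For our step, the calculation arrives at a barrier of 1.5 kcal/mol at B3LYP-D3(BJ)/def2-SVP in the gas phase, in electronic energy, above the separated molecules. There is a second place to count from, the complex of the two partners. From that start we have a barrier of 12.4 kcal/mol at B3LYP-D3(BJ)/def2-SVP in the gas phase, in electronic energy, above the complex of the two partners. Counted from the complex of the two partners the barrier in electronic energy at B3LYP-D3(BJ)/def2-SVP in the gas phase is 10.9 kcal/mol higher than counted from the separated molecules. One caution: in a basis of this size each partner borrows the other's basis functions once the two are close, which lowers the complex and the transition state by a few kcal/mol against the separated molecules (basis-set superposition).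

Now we leave the complex and go back to the separated molecules, keeping the geometries as they are. What do the single points say?

The first of them brings a barrier of 3.1 kcal/mol at M06-2X/6-31G(d)//B3LYP-D3(BJ)/def2-SVP in the gas phase, in electronic energy, above the separated molecules. The second brings a barrier of 3.4 kcal/mol at ωB97X-D/def2-SVP//B3LYP-D3(BJ)/def2-SVP in the gas phase, in electronic energy, above the separated molecules.

What energy separates the two sides of the step, with the product `C[C@H]1[C@@H]2CCCN2O[C@@H]1[N+](=O)[O-]` on the right? We start with a -30.7 kcal/mol reaction energy at B3LYP-D3(BJ)/def2-SVP in the gas phase, in electronic energy, between the separate, relaxed molecules of the two sides. Our first single point yields a -40.9 kcal/mol reaction energy at M06-2X/6-31G(d)//B3LYP-D3(BJ)/def2-SVP in the gas phase, in electronic energy, between the separate, relaxed molecules of the two sides. Our second yields a -37.4 kcal/mol reaction energy at ωB97X-D/def2-SVP//B3LYP-D3(BJ)/def2-SVP in the gas phase, in electronic energy, between the separate, relaxed molecules of the two sides.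

Back to the barrier, and to our last question: how far does each single point stand from the geometry's own level? Taking the levels in the same order, in electronic energy in the gas phase, the change from B3LYP-D3(BJ)/def2-SVP to M06-2X/6-31G(d)//B3LYP-D3(BJ)/def2-SVP raises the barrier, counted from the separated molecules, by 1.6 kcal/mol. And for the second one, in electronic energy in the gas phase, the change from B3LYP-D3(BJ)/def2-SVP to ωB97X-D/def2-SVP//B3LYP-D3(BJ)/def2-SVP raises the barrier, counted from the separated molecules, by 1.9 kcal/mol.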